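Where between its two ends does the transition state of this step lie, and how high does it stand?

The reaction as drawn is `C[Si:5]Sc1ccccc1.CC[SiH3:2]>>CC[SiH2:2][Si@@H:5](C)Sc1ccccc1`. As drawn, from left to right, this step is an insertion of a silylene into the Si-H bond of a hydrosilane. The silylene in this step bears a group bonded through sulfur on its silicon.

Partner A is `C[Si:5]Sc1ccccc1`, which bears Si5, and partner B is `CC[SiH3:2]`, which bears Si2 and H2. Reading the drawing, Si5 carries a methyl group and a sulfur atom that leads on to a phenyl ring; these are its only two substituents. Si2 carries an ethyl group and three hydrogens, and H2 is one of those three. Two bonds must form, Si5-Si2 and Si5-H2, and one must break, Si2-H2. Si5 is the atom that receives both new bonds, and the silicon and the hydrogen that arrive at it are, in the drawing, bonded to each other. Are all three changes under way in one event, or does the path pass through something in between?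

What shape does the saddle point have? The optimised structure has 2.43 Å for Si5-Si2 and 1.74 Å for Si5-H2 and 1.70 Å for Si2-H2 at the transition state. The bond that has to break starts from Si2-H2 at 1.52 Å at the reactant end of the path. The two new bonds arrive at Si5-Si2 at 2.36 Å at the product end of the path and Si5-H2 at 1.50 Å.

How far has each bond travelled by that point? Here by bond order is meant the Wiberg bond order in the IAO basis, by charge the IAO charge, at B3LYP-D3(BJ)/def2-SVP. The saddle point carries a bond order of 0.60 for Si5-Si2 at the transition state, a bond order of 0.52 for Si5-H2 and a bond order of 0.41 for Si2-H2. Set against the two ends of the path, Si5-Si2 has covered 60% of the way to its product bond order, Si5-H2 has covered 50% of the way to its product bond order, and Si2-H2 has covered 49% of the way to its product bond order. At the transition state, Si5-H2 and Si2-H2 are about equally far along. The three forming and breaking bonds have made 53% of their change in bond order on average at the transition state, and the transition state is central. Along the path the bonds change in one stage.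

Which partner gives electrons as the three bonds change? In the calculation, partner B has given up 0.09 e of charge at the transition state, and partner A has taken up 0.09 e of charge at the transition state. What do the frontier orbitals say about the two possible pairings? The gap from the HOMO of partner A to the LUMO of partner B at B3LYP-D3(BJ)/def2-SVP, 7.1 eV, is larger than the gap from the HOMO of partner B to the LUMO of partner A at B3LYP-D3(BJ)/def2-SVP, 6.1 eV.

Now for the energies of the step: unless something else is named, barriers are counted from the complex of the two partners and given in free energy (harmonic, 1 atm), in the gas phase, at ωB97M-V/def2-TZVP//B3LYP-D3(BJ)/def2-SVP. What does it cost to bring each partner into its shape at the saddle point? The electronic distortion energy of partner B at B3LYP-D3(BJ)/def2-SVP in the gas phase, 21.5 kcal/mol, is larger than that of partner A, 2.6 kcal/mol. The contact between the two brings an electronic interaction energy of -21.0 kcal/mol between the two distorted partners at the transition state at B3LYP-D3(BJ)/def2-SVP in the gas phase.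

How high, then, is the saddle point? The calculation gives a barrier of 9.7 kcal/mol above the complex of the two partners, in free energy (harmonic, 1 atm) at ωB97M-V/def2-TZVP//B3LYP-D3(BJ)/def2-SVP in the gas phase.

And where does the path end, once `CC[SiH2][Si@@H](C)Sc1ccccc1` has formed? The step closes with a reaction energy that comes to -31.6 kcal/mol between the minima at the two ends of the path, in free energy (harmonic, 1 atm) at ωB97M-V/def2-TZVP//B3LYP-D3(BJ)/def2-SVP in the gas phase.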